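The 4-fluorophenyl member is drawn as `C[SiH2:4][CH2:2]/[CH:5]=[CH:9]/c1ccc(F)cc1>>C[SiH2:4][C@H:9](c1ccc(F)cc1)[CH:5]=[CH2:2]`, and the bromo member as `C[SiH2:4][CH2:2]/[CH:5]=[CH:9]/Br>>C[SiH2:4][C@H:9](Br)[CH:5]=[CH2:2]`. Read from left to right, both reactions drawn here are of one class: each is a 1,3-silyl shift of an allylsilane.

The single change between the two structures is the group on C9: the 4-fluorophenyl member carries a 4-fluorophenyl ring there, the bromo member a bromine atom. Each reactant is an allylsilane in which Si4 bears a methyl group and two hydrogens and is bonded to the methylene carbon C2; C2 is joined to C5, and C5 is double-bonded to C9. In both reactions the Si4-C9 bond forms and the Si4-C2 bond breaks, and the silicon atom thereby moves from one end of the three-carbon chain to the other. In the same step, C5-C9 drops to a single bond and C2-C5 rises to a double bond. The varied group therefore sits directly on an atom that gains a bond, and it stays on C9 throughout. In the 4-fluorophenyl member, C9 is bonded to a ring carbon and the fluorine stands at the para position of the ring; in the bromo member, bromine is bonded to C9 itself. Each product is an isomer of its reactant: C9 bears Si4, one hydrogen, the varied group and a vinyl group built from C5 and C2, with C2 as its terminal methylene.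

Both members' barriers are counted from the reactant at its lowest located minimum; gaps of 1.0 kcal/mol or less are left uncalled; no structure is optimised anew for the other kind of energy: geometries and harmonic frequencies are those of B3LYP-D3(BJ)/def2-SVP; the barriers are given at B3LYP-D3(BJ)/def2-SVP, in the gas phase, all of them; a free energy here means 298.15 K and an ideal gas at 1 atm for every molecule. For the 4-fluorophenyl member the barrier in electronic energy is 47.9 kcal/mol, for the bromo member it is 52.6 kcal/mol; the gap is 4.7 kcal/mol, and the lower barrier is the 4-fluorophenyl member's. The 4-fluorophenyl member comes to a barrier of 48.2 kcal/mol in free energy, the bromo member to one of 52.6 kcal/mol, a gap of 4.4 kcal/mol with the 4-fluorophenyl member as the lower. The 4-fluorophenyl member's barrier moves by +0.3 kcal/mol from electronic energy to free energy, the bromo member's by 0.0 kcal/mol: the gap (the bromo member's barrier less the 4-fluorophenyl member's) goes from +4.7 kcal/mol to +4.4 kcal/mol and so moves by 0.3 kcal/mol. With 245 pairs of 186 reactions of this class counted, the same change of the kind of energy moves a barrier by 0.4 kcal/mol in the median and a pair's gap by 0.3 kcal/mol, sizes without sign; eight of ten gaps move by 0.6 kcal/mol or less; of the 158 pairs whose gap is called in electronic energy, the order in free energy is the same in 145, the reverse in none and too close to call in 13; this pair is one of those counted. As for a further pair of this class, the gap in electronic energy carries over to free energy as it is, within 0.6 kcal/mol in eight cases of ten; a barrier by itself moves by 0.4 kcal/mol in the median, more than a gap (0.3 kcal/mol) but less than twice as far; these numbers leave aside how near the harmonic treatment comes to the truth. The gap of this pair moves by 0.3 kcal/mol, which lies within the 0.6 kcal/mol that covers eight cases of ten; the order of the two holds, with the 4-fluorophenyl member the lower in electronic energy as in free energy.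

How often such an estimate holds was counted on some computed cases of the class; for further cases it may hold less often.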